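A: First thought on seeing the structures: what moves in `COC(=O)O[C:1]1=[CH:2][C@@:8](C)([C:4](=O)OC)[CH:9]=[CH:3]1>>COC(=O)O[C:1]1=[CH:3][C@H:9]([C:4](=O)OC)[C:8](C)=[CH:2]1`? The ring has five carbons: C1, C2, C8, C9 and C3. C8 carries a methyl and the ester carbon C4, and C1 carries the carbonate group. On the right-hand side C4 sits on C9, and C8 is an alkene carbon bearing the methyl.

B: Which bonds change, as drawn?

A: C4-C8 breaks and C4-C9 forms. C8-C2 rises to a double bond, and C3-C1 rises to a double bond as well. C9-C3 drops to a single bond, and C1-C2 drops to a single bond too.

B: And what stays put?

A: The methyl stays on C8 and the carbonate group stays on C1. The ring keeps its five atoms, and C9 keeps its hydrogen. The ester group travels as one unit.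

As drawn, from left to right, this step is a [1,5]-sigmatropic shift of an acyl group around a cyclopentadiene ring.

B: How did the forecaster picture the passage?

A: The forecaster pictured a bridged arrangement, with C4 sitting roughly symmetrically between C8 and C9. The forecaster reasoned that the ester carbonyl would accept electron density from the ring fragment, and that this would make the three-centre geometry tolerable.

B: Where would that put the saddle point along the path?

A: The forecaster judged that the product would gain a more substituted double bond, with the methyl on an alkene carbon, and that little pull would shift the transition state either way. The transition state was expected to be centrally placed, with the breaking and forming bonds to C4 both long and nearly equal.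

B: What would set the height?

A: The forecaster reasoned that the bridged three-centre arrangement would cost energy, and that conjugation would be disrupted along the way. The forecaster concluded that those two costs would set the barrier.

B: Now the calculation. Where does the breaking bond stand?

A: The path begins with C4-C8 measuring 1.53 Å at the reactant end of the path. The saddle point has C4-C8 measuring 1.91 Å at the transition state. The forecast of 2.03 Å for C4-C8 came out 0.12 Å too long, which counts as a hit.

B: And the bond that forms?

A: The optimised structure has C4-C9 measuring 1.90 Å, and the path ends with C4-C9 measuring 1.52 Å at the product end of the path. The blind forecast of 2.00 Å for C4-C9 at the transition state came out 0.10 Å too long, which counts as a hit. C4-C9 at the transition state, 1.90 Å, and C4-C8, 1.91 Å, are about the same.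

B: Lengths are one measure. What is the other?

A: Charges are IAO charges and bond orders are Wiberg bond orders in the IAO basis, at B3LYP-D3(BJ)/def2-SVP. The two bonds to C4 show a bond order of 0.42 for C4-C9 at the transition state and a bond order of 0.42 for C4-C8. In the ring, the saddle point has a bond order of 1.31 for C8-C2 and a bond order of 1.37 for C3-C1. Beside these stand a bond order of 1.37 for C9-C3 and a bond order of 1.40 for C1-C2.

B: And measured against the two ends of the path?

A: C4-C9 has covered 44% of the way to its product bond order, and C4-C8 has covered 55% of the way to its product bond order. The two forming and breaking bonds have made 50% of their change in bond order on average. Along the path the bonds change in one stage. The blind forecast that the transition state would be central holds: the saddle point is central.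

B: Does charge shift on the three carbons at the centre of the move?

A: For the migrating carbon, the path begins with a charge of 0.52 e on C4 at the reactant end of the path, and the saddle point has a charge of 0.51 e on C4 at the transition state. For the carbon it leaves, the path begins with a charge of -0.01 e on C8 at the reactant end of the path, and the saddle point has a charge of 0.02 e on C8 at the transition state. For the carbon it reaches, the path begins with a charge of -0.14 e on C9 at the reactant end of the path, and the saddle point has a charge of -0.14 e on C9 at the transition state.

B: That leaves the energies. How do the two ends compare, and how high is the pass between them?

A: What follows is free energy (harmonic, 1 atm) at ωB97M-V/def2-TZVP on geometries from B3LYP-D3(BJ)/def2-SVP in the gas phase wherever nothing else is named, with each barrier counted from the reactant at its lowest located minimum. Between the two ends stands a reaction energy in free energy (harmonic, 1 atm) between the separate, relaxed molecules of the two sides at ωB97M-V/def2-TZVP//B3LYP-D3(BJ)/def2-SVP in the gas phase that comes to -3.3 kcal/mol. For the climb to the saddle point, the calculation gives a barrier in free energy (harmonic, 1 atm) above the reactant at its lowest located minimum at ωB97M-V/def2-TZVP//B3LYP-D3(BJ)/def2-SVP in the gas phase that comes to 30.9 kcal/mol. The blind forecast of 39.0 kcal/mol for the barrier in free energy (harmonic, 1 atm) above the reactant at its lowest located minimum at ωB97M-V/def2-TZVP//B3LYP-D3(BJ)/def2-SVP in the gas phase came out 8.1 kcal/mol too high.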